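A: Start with the drawing, `C1=[N:3][C@H:7]2C[C@H]2O1`. N3 is doubly bonded to a carbon that also carries the ring oxygen, and N3 is singly bonded to C7. C7 is a ring-fusion carbon: it belongs to the five-membered ring and to the cyclopropane, and it carries H7.

B: And the other neighbours of C7?

A: The methylene carbon of the cyclopropane and the second fusion carbon, the one bonded to oxygen. N3 has no hydrogen in the reactant.

B: What do you propose happens?

A: H7 moves from C7 to its neighbour N3. C7-H7 breaks and N3-H7 forms. The whole change is `C1=[N:3][C@H:7]2C[C@H]2O1>>C1=[O+][C@@H]2C[C-:7]2[NH:3]1`.

B: Read the product for me.

A: In `C1=[O+][C@@H]2C[C-:7]2[NH:3]1` the nitrogen bears a hydrogen and its double bond to carbon has dropped to a single bond, C7 is drawn with a formal negative charge, and the oxygen is drawn with a formal positive charge and a double bond to the carbon between it and nitrogen. Both rings of the skeleton stay as they were.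

B: The hydrogen passes between two atoms that are themselves bonded. Which ring do the reacting atoms make at the saddle point?

A: A ring of three atoms: N3, C7 and H7.

B: Then two questions are open. How high is the barrier for this shift? And how much does that number move when the functional and the basis set change?

A: The convention comes before any number: barriers are counted from the minimum at the reactant end of the path; unless something else is named they are given in electronic energy, in the gas phase, at B3LYP-D3(BJ)/def2-SVP. The saddle point and the minima on both sides were optimised at that level, and every other level is a single point on those geometries.

B: The barrier at the geometry's own level, then?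

A: The calculation gives a 91.2 kcal/mol barrier in electronic energy above the minimum at the reactant end of the path at B3LYP-D3(BJ)/def2-SVP in the gas phase. For the end points it gives a reaction energy of 56.6 kcal/mol in electronic energy between the minima at the two ends of the path at B3LYP-D3(BJ)/def2-SVP in the gas phase.

B: Keep functional and basis set, leave the dispersion term out. What comes?

A: The calculation gives a 91.2 kcal/mol barrier in electronic energy above the minimum at the reactant end of the path at B3LYP/def2-SVP//B3LYP-D3(BJ)/def2-SVP in the gas phase. As for the shift, going from B3LYP-D3(BJ)/def2-SVP to B3LYP/def2-SVP//B3LYP-D3(BJ)/def2-SVP, in electronic energy in the gas phase, moves the barrier, counted from the minimum at the reactant end of the path, by 0.1 kcal/mol, which counts as about the same.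

B: Next functional, with the other basis set.

A: There the calculation gives a 92.9 kcal/mol barrier in electronic energy above the minimum at the reactant end of the path at M06-2X/def2-TZVP//B3LYP-D3(BJ)/def2-SVP in the gas phase. Against the geometry's own level, going from B3LYP-D3(BJ)/def2-SVP to M06-2X/def2-TZVP//B3LYP-D3(BJ)/def2-SVP, in electronic energy in the gas phase, raises the barrier, counted from the minimum at the reactant end of the path, by 1.6 kcal/mol. Between the end points it gives a reaction energy of 56.8 kcal/mol in electronic energy between the minima at the two ends of the path at M06-2X/def2-TZVP//B3LYP-D3(BJ)/def2-SVP in the gas phase.

B: And the remaining functional, same basis set as that one?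

A: The calculation gives a 92.7 kcal/mol barrier in electronic energy above the minimum at the reactant end of the path at ωB97M-V/def2-TZVP//B3LYP-D3(BJ)/def2-SVP in the gas phase, and between the end points a reaction energy of 56.5 kcal/mol in electronic energy between the minima at the two ends of the path at ωB97M-V/def2-TZVP//B3LYP-D3(BJ)/def2-SVP in the gas phase.

B: And its shift?

A: Here going from B3LYP-D3(BJ)/def2-SVP to ωB97M-V/def2-TZVP//B3LYP-D3(BJ)/def2-SVP, in electronic energy in the gas phase, raises the barrier, counted from the minimum at the reactant end of the path, by 1.4 kcal/mol.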